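The bonds that have to be made and broken can be read from the labelled reaction `C[C:1]1=[CH:3][CH2:7][C:9](c2ccc(C(F)(F)F)cc2)=[CH:4][CH2:8]1>>C[c:1]1[cH:3][cH:7][c:9](-c2ccc(C(F)(F)F)cc2)[cH:4][cH:8]1.[H][H]`. The step drawn here, read from left to right, is a loss of dihydrogen from a cyclohexa-1,4-diene to an arene. H7-H8 is the one new bond, and its two hydrogens are bound to different ring carbons in the reactant. H7-C7 and C8-H8 are the two bonds that are gone. The reactant is a six-membered carbon ring in which C7 and C8 are methylene carbons, each with two hydrogens. C3 and C1 separate C7 from C8 along one path round the ring, and C9 and C4 separate them along the other. C3-C1 and C4-C9 are drawn as double bonds in this ring, and C7-C3, C7-C9, C1-C8 and C8-C4 as single bonds. C1, a ring neighbour of C8, carries a methyl group. C9, a ring neighbour of C7, carries a benzene ring, bound through one of its carbons, with a trifluoromethyl group on the carbon opposite that link. C3 and C4 carry one hydrogen each. The product side consists of two separate molecules. One is dihydrogen, made up of H7 and H8. The other is the arene, a benzene ring with its six ring bonds drawn alike, in which C7 and C8 carry one hydrogen each and C1 and C9 stand opposite each other. One set of geometries, optimised at B3LYP-D3(BJ)/def2-SVP, serves both levels; by reaction energy is meant the difference between the separate, relaxed molecules of the two sides; the comparison is of electronic energies in the gas phase. At B3LYP/def2-SVP this step's reaction energy is -1.7 kcal/mol; at B3LYP-D3(BJ)/def2-SVP it is -0.4 kcal/mol; the shift is +1.3 kcal/mol. Over 117 counted steps of this class, the median shift is +1.3 kcal/mol and eight of ten fall between +1.2 kcal/mol and +1.9 kcal/mol; this step, one of those counted, lies inside that span. On a further step of the class, the estimate of the reaction energy at B3LYP-D3(BJ)/def2-SVP is the value at B3LYP/def2-SVP plus 1.3 kcal/mol, give or take 0.6 kcal/mol (how far that span reaches from its median); what the margin covers is the shift's spread among the counted steps, not the error of either level. On this step -1.7 kcal/mol plus 1.3 kcal/mol gives -0.4 kcal/mol, which is the value computed at B3LYP-D3(BJ)/def2-SVP to the tenth.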